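Bonds to make and break, as drawn in `[H]/[N:8]=[N+:5](/C(N)=[C-:3]/C)[CH2:1]C>>[H]/[N:8]=[N:5]/C(N)=[C:3](/C)[CH2:1]C`: C1-C3 forms, C1-N5 breaks. The class of this step gathers steps that start from one molecule, drawn from a public data set and recomputed at one level, in each of which, as here, a carbon-carbon bond forms and a carbon-nitrogen bond breaks. For the class it counts which bonds change and which of them share an atom, nothing else in the molecule; no member has more than 10 non-hydrogen atoms.

The reactant is a single molecule of eight non-hydrogen atoms, with a formal plus on N5 and a formal minus on C3. N5 has three neighbours: N8 through a double bond, the methylene carbon C1 of an ethyl group, and an unlabelled carbon. N8 is the end of the nitrogen chain and bears one hydrogen. The unlabelled carbon holds an amino group and is double-bonded to C3. C3 bears a methyl group and the negative charge, and it has no hydrogen. C1 bears two hydrogens and the methyl end of the ethyl group. Counting along the drawn bonds from C1 through N5 and the unlabelled carbon to C3 gives three bonds between the two carbons that the new bond joins.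

New in the product is C1-C3: C3 now bears the ethyl group beside its methyl group. N5 now has two neighbours, N8 and the carbon holding the amino group. Both formal charges are gone, and the product is a neutral diazene with its hydrogen on N8.

Both barriers count from the minimum at the reactant end of the path, at B3LYP-D3(BJ)/def2-SVP, with geometries and harmonic frequencies of that level, as an ideal gas at 298.15 K and 1 atm; in this class one molecule passes through the saddle point. Three terms lead from the electronic barrier to the free energy of activation: zero-point energy, thermal enthalpy, and minus the temperature times the entropy, each as a change. This step has an electronic barrier of 36.7 kcal/mol; in free energy it stands at 33.7 kcal/mol: a correction of -3.0 kcal/mol. Taken alone the entropy term amounts to -0.9 kcal/mol; with one molecule, translation is kept and rotation nearly so, and what changes is vibration. -1.6 kcal/mol is the median correction over 135 of the class's steps, and -3.1 kcal/mol to -0.2 kcal/mol holds four in five of them; the step told here lies inside that range. The rule to carry over: electronic barrier less 1.6 kcal/mol gives the barrier in free energy, within 1.5 kcal/mol for at least four in five counted steps. What the median correction gives here, 35.1 kcal/mol, misses the computed 33.7 kcal/mol by 1.4 kcal/mol: inside the margin.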